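In `C[C:3]#[N+:4][CH2-:1].COC[C:5]#[N:9]>>COC[C:5]1=[N:9][CH2:1][N:4]=[C:3]1C`, a methyl group sits on C3 and a methoxymethyl group on C5, its oxygen one carbon away from C5, while C1 is a methylene end. As drawn, from left to right, this step is a 1,3-dipolar cycloaddition of a nitrile ylide to a cyano group. The ylide `[CH2-:1][N+:4]#[C:3]C` carries its formal charges on neighbouring atoms: plus on N4, which is triply bonded to C3, and minus on C1. The nitrile `COC[C:5]#[N:9]` offers its cyano group, with C5 triply bonded to N9. C3-C5 forms at one end of the ylide and C1-N9 forms at the other, and C5-N9 becomes a double bond. New in the product `COC[C:5]1=[N:9][CH2:1][N:4]=[C:3]1C` is a neutral five-membered ring of C3, C5, N9, C1 and N4: C1 now stands as a methylene between the two nitrogens, and each nitrogen bears a double bond to its ring carbon. Electronic energies in the gas phase, barriers from the separated molecules; both levels on geometries from B3LYP-D3(BJ)/def2-SVP. This step's barrier reads 2.2 kcal/mol at B3LYP-D3(BJ)/def2-SVP and 5.1 kcal/mol at ωB97M-V/def2-TZVP, a move by +2.9 kcal/mol. In its class the 34 steps computed alike have a median move of +2.5 kcal/mol; eight of ten of those steps lie between +1.9 kcal/mol and +3.0 kcal/mol: this step lies inside that span. Take the barrier at B3LYP-D3(BJ)/def2-SVP of a next step computed alike and add the median of its class; the barrier at ωB97M-V/def2-TZVP should lie within 0.6 kcal/mol of that: eight of ten or more of the counted steps lay inside. With nothing added this step's barriers at B3LYP-D3(BJ)/def2-SVP and at ωB97M-V/def2-TZVP lie 2.9 kcal/mol apart; the class's median added gives a sum of 4.7 kcal/mol, 0.4 kcal/mol away: within the allowance. This step is itself among the 34 steps counted.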